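Question: how high is the barrier of the step below, and which different numbers can rightly be quoted for it?

On one side stands `[CH:2]#[N+:7][NH-:4]`. Its C2 carries one hydrogen, its N4 carries one hydrogen and the negative formal charge, and the positively charged N7 lies between them. On the other side stands `O=[N+]([O-])c1cccc([C:5]#[CH:6])c1`. Its C6 is the alkyne end with one hydrogen, and its C5 carries the benzene ring, on which the nitro group stands meta to the alkyne. The product as drawn is `O=[N+]([O-])c1cccc(-[c:5]2[nH:4][n:7][cH:2][cH:6]2)c1`. C2-C6 and N4-C5 are the two new bonds, and they close a ring of five atoms: C2, C6, C5, N4 and N7. The benzene ring stays on C5.

The step drawn here, read from left to right, is a 1,3-dipolar cycloaddition of a nitrile imine to an alkyne.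

How high is the saddle point, from which zero is it counted, and how does the number move with level of theory and medium?

What follows is electronic energy at ωB97M-V/def2-TZVP on geometries from B3LYP-D3(BJ)/def2-SVP in the gas phase, with each barrier counted from the separated molecules, wherever nothing else is named. For the saddle point of this step, the calculation gives a barrier of 7.8 kcal/mol at ωB97M-V/def2-TZVP//B3LYP-D3(BJ)/def2-SVP in the gas phase, in electronic energy, above the separated molecules.

The two partners also form a complex, the minimum at the reactant end of the path, and that minimum is a starting point of its own. The same saddle point also carries a barrier of 11.6 kcal/mol at ωB97M-V/def2-TZVP//B3LYP-D3(BJ)/def2-SVP in the gas phase, in electronic energy, above the complex of the two partners. How wide is the gap between the two zeros at the level of the geometries? Counted from the complex of the two partners the barrier in electronic energy at B3LYP-D3(BJ)/def2-SVP in the gas phase is 5.9 kcal/mol higher than counted from the separated molecules. Keep basis-set superposition in mind: with a double-zeta basis, partners that sit close use each other's basis functions, so the complex and the saddle point both come out a few kcal/mol too low relative to the separated molecules.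

Now the structures stay fixed and only the method of the energy changes. For this step, the barrier in electronic energy above the separated molecules in the gas phase, always with the saddle point and the minima on both sides as optimised at B3LYP-D3(BJ)/def2-SVP, comes to 4.4 kcal/mol at B3LYP-D3(BJ)/def2-SVP, 8.3 kcal/mol at B3LYP/6-31G(d), 5.7 kcal/mol at M06-2X/6-31G(d), 3.7 kcal/mol at PBE0-D3(BJ)/def2-SVP and 7.8 kcal/mol at ωB97M-V/def2-TZVP. Each of these values can then be set beside the one from the level of the geometries. Set against B3LYP-D3(BJ)/def2-SVP, B3LYP/6-31G(d)//B3LYP-D3(BJ)/def2-SVP raises the barrier, counted from the separated molecules, by 3.9 kcal/mol; both barriers are in electronic energy in the gas phase. In the same way, set against B3LYP-D3(BJ)/def2-SVP, M06-2X/6-31G(d)//B3LYP-D3(BJ)/def2-SVP raises the barrier, counted from the separated molecules, by 1.3 kcal/mol; both barriers are in electronic energy in the gas phase. The third comparison runs alike: set against B3LYP-D3(BJ)/def2-SVP, PBE0-D3(BJ)/def2-SVP//B3LYP-D3(BJ)/def2-SVP moves the barrier, counted from the separated molecules, by 0.7 kcal/mol: the two values count as about the same; both barriers are in electronic energy in the gas phase.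

Two solvents remain, each treated with two continuum models. For the first solvent, the barrier, counted from the separated molecules, rises by 2.5 kcal/mol on the way from the gas phase into a conductor-like polarizable continuum model of acetonitrile, at B3LYP-D3(BJ)/def2-SVP, in electronic energy, and the barrier, counted from the separated molecules, rises by 1.5 kcal/mol on the way from the gas phase into the SMD (solvation model based on density) continuum model of acetonitrile, at B3LYP-D3(BJ)/def2-SVP, in electronic energy. For the second solvent, the barrier, counted from the separated molecules, rises by 1.4 kcal/mol on the way from the gas phase into a conductor-like polarizable continuum model of toluene, at B3LYP-D3(BJ)/def2-SVP, in electronic energy, and the barrier, counted from the separated molecules, moves by 0.4 kcal/mol on the way from the gas phase into the SMD (solvation model based on density) continuum model of toluene, at B3LYP-D3(BJ)/def2-SVP, in electronic energy: the two values count as about the same.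

Where does the step lead? The calculation assigns it a -104.6 kcal/mol reaction energy at B3LYP-D3(BJ)/def2-SVP in the gas phase, in electronic energy, between the minima at the two ends of the path. The same path carries a -107.6 kcal/mol reaction energy at ωB97M-V/def2-TZVP//B3LYP-D3(BJ)/def2-SVP in the gas phase, in electronic energy, between the minima at the two ends of the path.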